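`C/[N:4]=[C:1](\C(F)(F)F)[O:7][c:8]1ccc([N+](=O)[O-])cc1>>C[N:4]([C:1](C(F)(F)F)=[O:7])[c:8]1ccc([N+](=O)[O-])cc1`

`C/[N:4]=[C:1](\C(F)(F)F)[O:7][c:8]1ccc(C2CC2)cc1>>C[N:4]([C:1](C(F)(F)F)=[O:7])[c:8]1ccc(C2CC2)cc1`

The two reactions shown share their class: either one, taken from left to right as drawn, is a Chapman rearrangement.

Same frame in the nitro member and the cyclopropyl member: one molecule on the left-hand side, one molecule on the right-hand side, and the labelled atoms C1, N4, O7 and C8 in each. Left-hand side, as drawn: C1 carries a trifluoromethyl group, is double-bonded to N4 and single-bonded to O7. N4 has a methyl group as its other substituent. O7 links C1 to the benzene ring at ring carbon C8. Right-hand side: N4 carries three substituents, namely the methyl group, C1 and the ring through C8. O7 is now a carbonyl oxygen on C1, bonded to no other atom.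

Bond changes, for both members at once: C8-N4 forms, a new bond between the ring and the nitrogen. C8-O7 breaks. C1-N4 drops to a single bond. O7-C1 rises to a double bond.

The one changed group is the ring substituent: a nitro group in the nitro member, attached through its nitrogen, and a three-membered carbon ring in the cyclopropyl member, attached through one of its carbons. On both sides of each reaction it stands on the ring carbon para to C8. Three ring bonds separate that carbon from C8. The group therefore stands on no atom whose bonds change, and next to none.

Reactants and products keep their gas-phase structures, and the solvent model is applied to these in a single-point calculation; neither the kind of energy nor the level changes: each number is an electronic reaction energy at B3LYP-D3(BJ)/def2-SVP; reaction energies are ranked with their signs, the more negative being the lower, and not ranked at 1.0 kcal/mol or less apart; either member's reaction energy is a difference between the reactant and the product, each at its lowest located minimum: right-hand side less left-hand side.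

The nitro member has a reaction energy of -19.8 kcal/mol in the gas phase, the cyclopropyl member one of -22.2 kcal/mol, so that the cyclopropyl member lies 2.4 kcal/mol lower.

In a conductor-like polarizable continuum model of acetonitrile the reaction energy of the nitro member is -23.0 kcal/mol and that of the cyclopropyl member -25.1 kcal/mol; the two differ by 2.1 kcal/mol, with the cyclopropyl member the lower.

The difference, the cyclopropyl member's reaction energy less the nitro member's, is itself a reaction energy: that of a formal exchange, the cyclopropyl member's reaction run forwards and the nitro member's run backwards.

On going from the gas phase to the conductor-like model of acetonitrile the reaction energy of the nitro member shifts by -3.2 kcal/mol, the one of the cyclopropyl member by -2.9 kcal/mol; the difference reads -2.4 kcal/mol in the gas phase and -2.1 kcal/mol in the conductor-like model of acetonitrile and so changes by 0.3 kcal/mol.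

The count for this class covers 178 pairs built from 132 reactions: signs aside, the median is 1.3 kcal/mol for a reaction energy's shift and 0.3 kcal/mol for a difference's change, and 0.9 kcal/mol bounds the change in eight pairs out of ten; a lower member can be named in the gas phase in 67 pairs: in the conductor-like model of acetonitrile the same member is lower in 47, the other in 1, and the call is too close in 19; this pair was itself counted for the class.

In the case of one more pair from this class, the difference in the conductor-like model of acetonitrile can be put equal to the one in the gas phase, a rule that is off by 0.9 kcal/mol or less eight times out of ten; the lower member stays the lower in 47 of 67 pairs that can be ranked; for a single reaction energy the median shift is 1.3 kcal/mol: at least twice a difference's 0.3 kcal/mol; what is measured is the change of medium, not the error of the continuum model.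

Held against that rule, this pair's difference changes by 0.3 kcal/mol, within the rule's 0.9 kcal/mol; in the gas phase as in the conductor-like model of acetonitrile, the lower reaction energy belongs to the cyclopropyl member.

How often such an estimate holds was counted on some computed cases of the class; for further cases it may hold less often.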